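`[C@H]([C:5](=[O:1])[NH:3][c:4]1nc(c(Br)cc1Br)C)(Sc1n(c2c(n1)cccc2)-c1ccc(OC)cc1)C`
`c12c(=O)[c:9](coc1cccc2)[NH:10][C:7](=[O:6])[CH2:11]c1[nH]nnn1`
`Brc1ccc(NC(=O)[C@H]2NC[C@H](C2)n2nnc(c2)-c2cc3[nH]n[c:15](c3cc2)[NH:16][C:13](=[O:14])C)cc1`

A methine carbon bearing a methyl group and a sulfur atom sits on C5, and a pyridine ring joins N3 through C4, in `[C@H]([C:5](=[O:1])[NH:3][c:4]1nc(c(Br)cc1Br)C)(Sc1n(c2c(n1)cccc2)-c1ccc(OC)cc1)C`, compound P. C4 stands between the ring nitrogen and a ring carbon carrying bromine, while a methyl group and another bromine lie further round the ring. The sulfur leads away from the amide to a benzimidazole ring system whose ring nitrogen carries a methoxyphenyl group.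

A methylene carbon bearing a tetrazole ring sits on C7, and a chromone ring system joins N10 through C9, in `c12c(=O)[c:9](coc1cccc2)[NH:10][C:7](=[O:6])[CH2:11]c1[nH]nnn1`, compound Q. C9 stands between the ring ketone carbon and a ring carbon bonded to the ring oxygen. The tetrazole joins the methylene through its ring carbon, and a benzene ring is fused to the far side of the chromone.

A methyl group sits on C13, and an indazole ring system joins N16 through C15, in `Brc1ccc(NC(=O)[C@H]2NC[C@H](C2)n2nnc(c2)-c2cc3[nH]n[c:15](c3cc2)[NH:16][C:13](=[O:14])C)cc1`, compound R. C15 is bonded to a ring nitrogen and to a fusion carbon of the indazole. The benzene part of the indazole carries a triazole, which leads through a ring nitrogen to a pyrrolidine, and that pyrrolidine bears an amide whose nitrogen carries a bromophenyl group.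

In each the step is a turn about the bond from carbon to nitrogen in an N-aryl amide. The carbonyl oxygen and the nitrogen substituents define the sides of each axis. How do the barriers rank across the three compounds? OrbMol v2 (a neural network potential) produced the geometries and energies.

H3 and C4 of compound P trade places: H3 is on the side of O1 at the start, C4 at the end. At the start C5-N3 of compound P is 1.39 Å, at the transition state 1.44 Å, at the end 1.38 Å. A turn about N3-C4 of compound P comes with the motion. N3-C4 links the amide nitrogen to the pyridine ring.

C9 and H10 of compound Q trade places: C9 is on the side of O6 at the start, H10 at the end. C7-N10 of compound Q goes from 1.35 Å at the start to 1.44 Å in the transition structure and to 1.36 Å at the end. C7-C11 of compound Q turns as well on the way. A turn about N10-C9 of compound Q comes with the motion. C7-C11 links the carbonyl carbon to the methylene, and N10-C9 links the amide nitrogen to the chromone. The potential mimics ωB97M-V with def2-TZVPD.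

At the start C15 of compound R stands on the side of O14, and at the end H16 does. C13-N16 of compound R goes from 1.37 Å at the start to 1.46 Å in the transition structure and to 1.38 Å at the end. A turn about N16-C15 of compound R comes with the motion. N16-C15 links the amide nitrogen to the indazole. One way over the top was found per molecule, and more may exist. The energies belong to those saddle points and to the minima on either side of them. Counting starts at the starting form, in gas-phase electronic energy.

The energy profiles contain a saddle point 10.2 kcal/mol above the start for compound P and a barrier of 15.7 kcal/mol for compound R. The remaining path passes through a saddle point 20.8 kcal/mol above the start for compound Q. A single starting conformer stands behind each barrier.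

The second minimum of compound P sits 1.1 kcal/mol above the first. Counted from the start, the final form of compound Q is 6.1 kcal/mol higher. The end of compound R lies 1.6 kcal/mol above the start. The barriers rise in the order compound P, compound R, compound Q.

On the amide nitrogen, compound P carries a brominated pyridine, compound Q a chromone and compound R an indazole, and their carbonyl carbons carry a methine, a methylene and a methyl group in turn. These molecules differ in more than the groups next to the axis.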